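We put the reaction on the board: `C=[N:2][CH3:3].C/[CH:7]=[CH:4]\N>>C=[N:2][C@H:4](N)[CH:7](C)[CH3:3]`. The forecaster thought that this should be a concerted group transfer of the methyl carbon C3 from N2 to C7. On the board, C3-N2 breaks, C3-C7 forms, N2-C4 forms and C4-C7 drops to a single bond. N2, C3, C7 and C4 make up the ring of four atoms at the transition state.

Let us follow that reasoning through. It reasoned that four electrons would be exchanged in a thermally forbidden suprafacial pattern. It reasoned that the step would also need a displacement at a saturated methyl carbon with the imine nitrogen as leaving group, but mistook this for a backside-style displacement, when the ring of four atoms makes it a frontside one. The forecaster expected the step to be costly on both counts. The forecaster argued that polarity should help, since the enamine should attack the methyl carbon through C7. The forecaster inferred a figure for the barrier from those costs and that help.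

Then comes the geometry. The forecaster pictured the methyl carbon roughly midway between N2 and C7 with both partial bonds stretched. It reasoned that the breaking C3-N2 bond should be somewhat shorter than the forming C3-C7 bond, since carbon-nitrogen bonds should be shorter than carbon-carbon bonds. The forecaster concluded that the transition state should be central, since bond making and bond breaking at the methyl should be comparably advanced.

Now we turn to the calculation, and we give the two molecules their names. Partner A is `C=[N:2][CH3:3]`, which bears N2 and C3, and partner B is `C/[CH:7]=[CH:4]\N`, which bears C4 and C7.

Let us go to the methyl carbon and its old bond. The path opens with C3-N2 measuring 1.44 Å at the reactant end of the path, and the saddle point has C3-N2 measuring 1.91 Å at the transition state. The forecast of 2.05 Å for C3-N2 came out 0.14 Å too long, which counts as a hit.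

On the other side of the methyl carbon we look at the bond to C7. The path closes with C3-C7 measuring 1.53 Å at the product end of the path, and the saddle point has C3-C7 measuring 2.32 Å at the transition state. The forecast of 2.15 Å for C3-C7 came out 0.17 Å too short.

Across the ring we read N2-C4 measuring 1.51 Å beside N2-C4 measuring 1.45 Å at the product end of the path.

We want a measure of the bonding next. The bond orders are of Wiberg's kind, in the IAO basis and the charges are IAO charges, at B3LYP-D3(BJ)/def2-SVP. At the saddle point we read a bond order of 0.40 for C3-C7 at the transition state, a bond order of 0.88 for N2-C4 and a bond order of 0.53 for C3-N2. The three forming and breaking bonds have made 59% of their change in bond order on average, and we note a synchronicity of 0.75 at the transition state. The blind forecast that the transition state would be central holds: the saddle point is central. At the transition state, C3-C7 is less advanced than N2-C4, and at the transition state, C3-N2 is less advanced than N2-C4.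

We can also watch the atoms move. The saddle point carries a single imaginary frequency of 677i cm-1. C3-N2 makes up 77% of the stretching of the three forming and breaking bonds in the imaginary mode, and C3-C7 makes up 21% of the stretching of the three forming and breaking bonds in the imaginary mode.

Now we come to the energy. The level is ωB97M-V/def2-TZVP//B3LYP-D3(BJ)/def2-SVP in the gas phase and the energies are given in electronic energy, unless something else is named; a barrier is counted from the complex of the two partners. Across the whole step the calculation gives a reaction energy of -22.4 kcal/mol in electronic energy between the minima at the two ends of the path at ωB97M-V/def2-TZVP//B3LYP-D3(BJ)/def2-SVP in the gas phase.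

At the saddle point both partners have paid for their shapes, and the electronic distortion energy of partner B at B3LYP-D3(BJ)/def2-SVP in the gas phase, 38.6 kcal/mol, is smaller than that of partner A, 63.1 kcal/mol. On our board, the 63.1 kcal/mol of electronic energy to distort partner A, the 38.6 kcal/mol of electronic energy to distort partner B and the electronic interaction energy of -31.1 kcal/mol between them add up to the barrier of 70.6 kcal/mol in electronic energy above the separated molecules at B3LYP-D3(BJ)/def2-SVP in the gas phase.

That brings us to the height of the step, a barrier of 79.7 kcal/mol in electronic energy above the complex of the two partners at ωB97M-V/def2-TZVP//B3LYP-D3(BJ)/def2-SVP in the gas phase. The blind forecast of 46.0 kcal/mol for the barrier in electronic energy above the complex of the two partners at ωB97M-V/def2-TZVP//B3LYP-D3(BJ)/def2-SVP in the gas phase came out 33.7 kcal/mol too low.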